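`COC(=O)[C:8]1=[C:1](c2cccc([N+](=O)[O-])c2)[CH2:3][C:2](=[O:6])[CH2:4]1`

A methyl ester sits on C8 and a meta-nitrophenyl ring on C1, and these two carbons are the ends of the ring's double bond. The ketone carbon C2, double-bonded to O6, stands between the methylene carbons C3 and C4. The ring has five atoms, all carbon. Drawn out, the step is `COC(=O)[C:8]1=[C:1](c2cccc([N+](=O)[O-])c2)[CH2:3][C:2](=[O:6])[CH2:4]1>>COC(=O)[C:8]([C:1](c1cccc([N+](=O)[O-])c1)=[CH2:3])=[CH2:4].[C-:2]#[O+:6]`. As drawn, from left to right, this step is a cheletropic loss of carbon monoxide from a cyclic ketone to a diene.

The left side is one molecule, the substituted cyclopentenone `COC(=O)[C:8]1=[C:1](c2cccc([N+](=O)[O-])c2)[CH2:3][C:2](=[O:6])[CH2:4]1`. The right side is two molecules: the open-chain diene `[CH2:4]=[C:8]([C:1](=[CH2:3])c1cccc([N+](=O)[O-])c1)C(=O)OC` and carbon monoxide, `[C-:2]#[O+:6]`. C3-C2 breaks and C4-C2 breaks, the two bonds that tie C2 into the ring. The ring is gone on the right side, and no new bond joins two atoms that stand apart on the left. C3-C1 rises to a double bond and C8-C4 rises to a double bond, with C3 and C4 as the methylene ends of the diene. C1-C8 drops to a single bond and becomes the link at the centre of the diene. C2 and O6 are the two ring-side atoms that end up outside the diene. C2-O6, a double bond on the left, is drawn as a triple bond on the right, with a formal negative charge on C2 and a formal positive charge on O6.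

Each reaction energy is the difference between the separate, relaxed molecules of the two sides: what the product side has, less what the reactant side has; throughout this class one molecule becomes two; the geometries, the harmonic frequencies and the energies all come from one level, B3LYP-D3(BJ)/def2-SVP in the gas phase; each species counts as an ideal gas at 1 atm, 298.15 K. A correction of -14.8 kcal/mol leads from this step's reaction energy of 32.2 kcal/mol in electronic energy to 17.4 kcal/mol in free energy. One molecule ends as two, so vibration has turned into free motion: the entropy term alone comes to -12.2 kcal/mol; the remaining -2.6 kcal/mol of the correction comes from zero-point energy and thermal enthalpy. Over all 8,144 computed steps in which one molecule becomes two, whatever their class, none larger than 24 non-hydrogen atoms, the median of the corrections is -15.1 kcal/mol and four in five fall between -17.1 kcal/mol and -13.3 kcal/mol; so a step of no known class is estimated by its electronic reaction energy less 15.1 kcal/mol, with 2.0 kcal/mol as the margin. The margin is too narrow for some kinds of splitting, though, which take off about 18 kcal/mol. Within the class, over 454 counted steps, the correction has its median at -14.8 kcal/mol; -15.3 kcal/mol to -14.1 kcal/mol holds four of five; this step's own correction lies inside that range. The finer rule puts the reaction energy in free energy of a further step of the class at its electronic reaction energy less 14.8 kcal/mol, margin 0.7 kcal/mol (how far that range reaches from its median); the margins told here describe the correction's spread, not the reaction energy's accuracy. On this step the coarser rule gives 17.1 kcal/mol against 17.4 kcal/mol computed: 0.3 kcal/mol apart, inside the coarser rule's margin of 2.0 kcal/mol. The class's rule on this step: 32.2 kcal/mol less 14.8 kcal/mol gives 17.4 kcal/mol, which is the computed value to the tenth; of the two the class's rule lands nearer. With the geometries unchanged, a better level, ωB97M-V/def2-TZVP, gives this step an electronic reaction energy of +25.2 kcal/mol.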